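I start from the drawing: `[Cl:2][C:4][Cl:6].COC(=O)OC[C:1]#[CH:3]>>COC(=O)OC[C:1]1=[CH:3][C@@:4]1([Cl:2])[Cl:6]`. The forecaster thought of a carbene at once: an empty orbital on C4 should reach for the filled triple bond. The step drawn here, read from left to right, is an addition of a singlet carbene to an alkyne (a cyclopropene forms). Partner A is `[Cl:2][C:4][Cl:6]`, which bears Cl2, C4 and Cl6, and partner B is `[CH:3]#[C:1]COC(=O)OC`, which bears C1 and C3.

I fix the atoms before anything else. C4 is joined to Cl2 and Cl6 and to nothing else. C1 and C3 share the triple bond. C3 is the terminal carbon. C1 carries the methylene group with the methyl carbonate on it. C4-C3 forms. C4-C1 forms. C3-C1 drops to a double bond. The product holds a three-membered ring.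

I follow the forecaster from here, one step at a time. The forecaster reasoned that partner A would be a strongly electrophilic carbene. It reasoned that lone pairs on the two chlorines would temper that reactivity somewhat. The forecaster judged a triple bond a poorer partner than a double bond for such a carbene. The carbonate should act as an inductive acceptor one carbon removed, and it should nudge the barrier upward. A real barrier was expected above the complex of the two partners. The forecaster reasoned that the step would release a lot of energy, with two new sigma bonds gained for one pi bond lost. The transition state should therefore be early, with long forming bonds. The terminal carbon C3 should make the better contact between electrophile and nucleophile. C4-C3 should then be the shorter forming bond, and C4-C1 should be the longer one.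

I turn to the calculation and take one quantity at a time. What follows is enthalpy at ωB97M-V/def2-TZVP on geometries from B3LYP-D3(BJ)/def2-SVP in the gas phase wherever nothing else is named, with each barrier counted from the complex of the two partners. The height of the step is my first question. The climb comes out as a barrier in enthalpy above the complex of the two partners at ωB97M-V/def2-TZVP//B3LYP-D3(BJ)/def2-SVP in the gas phase that comes to 6.8 kcal/mol. The blind forecast of 9.0 kcal/mol for the barrier in enthalpy above the complex of the two partners at ωB97M-V/def2-TZVP//B3LYP-D3(BJ)/def2-SVP in the gas phase was 2.2 kcal/mol too high. Across the whole step the calculation has a reaction energy of -62.5 kcal/mol in enthalpy between the minima at the two ends of the path at ωB97M-V/def2-TZVP//B3LYP-D3(BJ)/def2-SVP in the gas phase.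

Next I go to the saddle point, which has a single imaginary frequency of 275i cm-1. The optimised structure shows C4-C3 measuring 2.64 Å at the transition state. The forecast of 2.25 Å for C4-C3 was 0.39 Å too short. For the other forming bond it shows C4-C1 measuring 2.14 Å. The forecast of 2.55 Å for C4-C1 was 0.41 Å too long. Of the stretching of the two forming bonds in the imaginary mode, C4-C1 makes up 79%. For scale, the finished ring has C4-C3 measuring 1.46 Å at the product end of the path and C4-C1 measuring 1.46 Å.

What about the electrons? I check the frontier orbitals of each partner. Partner A has the HOMO of partner A at -7.1 eV at B3LYP-D3(BJ)/def2-SVP and the LUMO of partner A at -3.4 eV at B3LYP-D3(BJ)/def2-SVP. Partner B has the HOMO of partner B at -7.7 eV at B3LYP-D3(BJ)/def2-SVP and the LUMO of partner B at 0.3 eV at B3LYP-D3(BJ)/def2-SVP. The gap from the HOMO of partner A to the LUMO of partner B at B3LYP-D3(BJ)/def2-SVP, 7.4 eV, is larger than the gap from the HOMO of partner B to the LUMO of partner A at B3LYP-D3(BJ)/def2-SVP, 4.3 eV.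

Then I weigh the cost of shape. The electronic distortion energy of partner B at B3LYP-D3(BJ)/def2-SVP in the gas phase, 3.8 kcal/mol, is larger than that of partner A, 0.3 kcal/mol. Beside it stands an electronic interaction energy of -5.5 kcal/mol between the two distorted partners at the transition state at B3LYP-D3(BJ)/def2-SVP in the gas phase.

I need two terms fixed before I go on. By bond order is meant the Wiberg bond order in the IAO basis, by charge the IAO charge, at B3LYP-D3(BJ)/def2-SVP. Partner B has given up 0.12 e of charge at the transition state, and partner A has taken up 0.12 e of charge at the transition state.

How far have the bonds come? The forming bonds stand at a bond order of 0.26 for C4-C3 at the transition state and a bond order of 0.29 for C4-C1. The triple bond of partner B shows a bond order of 2.58 for C3-C1. The two carbon-chlorine bonds on C4 show a bond order of 1.20 for Cl2-C4 and a bond order of 1.21 for C4-Cl6. Along the path the bonds change in one stage. The two forming bonds have made 25% of their change in bond order on average at the transition state. The blind forecast that the transition state would be early holds: this is an early transition state.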